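Look at the reaction on the board with me: `C[CH:5]=[O:7].[H]/N=[CH:4]\[OH:9]>>[H]/N=[CH:4]\[O:7][CH:5](C)[OH:9]`.

On seeing these structures, the forecaster thought of a concerted exchange across four centers. To follow that thought, you need the two molecules straight. Partner A is `C[CH:5]=[O:7]`, which bears C5 and O7, and partner B is `[H]/N=[CH:4]\[OH:9]`, which bears C4 and O9.

Now read the drawing. C5 bears a methyl group and a double bond to O7. C4 bears O9 as a hydroxyl group and a double bond to nitrogen. What has to change? C5-O9 forms, C4-O7 forms, C4-O9 breaks, and C5-O7 drops to a single bond. O9 moves from C4 to C5, and O7 ends up on C4. At the transition state the reacting atoms C4, O9, C5 and O7 form a ring of four atoms.

Put yourself in the forecaster's place, with nothing but these structures in front of you. The forecaster judged this ring a thermally disfavored geometry. It reasoned that the groups would help only modestly. The forecaster expected the departure of O9 from C4 to be the costly part. The forecaster reasoned that the nitrogen on C4 could donate into that carbon as C4-O9 lengthened. It thought the methyl group on C5 might work in both directions on its carbon.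

Where should the transition state lie? The forecaster argued that the exchange traded one carbon-oxygen double bond for one new carbon-oxygen single bond. It concluded that the product would be only mildly downhill and that the transition state should be central.

And what should the lengths be? The forecaster pictured O9 placed roughly symmetrically between C4 and C5. It expected both of these partial bonds to be stretched past a normal single bond and kept inside van der Waals contact. It expected C4-O9 to be slightly longer than C5-O9 because C4-O7 would be only partly formed. The forecaster inferred a single figure for the barrier from all this.

Now we turn to the calculation. The optimised structure has a single imaginary frequency of 685i cm-1, and the path has a single stage.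

Take the carbon-oxygen bond that has to break: the path opens with a C4-O9 distance of 1.35 Å at the reactant end of the path. Next comes a C4-O9 distance of 1.70 Å at the transition state. The forecast of 2.00 Å for C4-O9 was 0.30 Å too long.

What about the carbon-oxygen bond that O9 makes to C5? The saddle point has a C5-O9 distance of 1.68 Å. The forecast of 1.95 Å for C5-O9 was 0.27 Å too long. The path closes with a C5-O9 distance of 1.39 Å at the product end of the path.

And the carbon-oxygen bond closing onto C4? Here you find a C4-O7 distance of 1.90 Å at the transition state, and the path ends with a C4-O7 distance of 1.36 Å at the product end of the path.

Lengths alone leave you asking how far each bond has come, and for that you need bond orders. For this question, the bond orders are of Wiberg's kind, in the IAO basis and the charges are IAO charges, at B3LYP-D3(BJ)/def2-SVP. The two new bonds show C5-O9 with a bond order of 0.58 at the transition state and C4-O7 with a bond order of 0.35. The bond that O9 leaves shows C4-O9 with a bond order of 0.56. As a share of the whole change, C5-O9 has covered 58% of the way to its product bond order, and C4-O7 has covered 34% of the way to its product bond order. For the breaking bond, C4-O9 has covered 50% of the way to its product bond order. The three forming and breaking bonds have made 47% of their change in bond order on average.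

So where does the transition state lie? The blind forecast that the transition state would be central holds: the transition state is central.

That leaves the height of the climb. For everything that comes now, barriers are counted from the separated molecules; unless something else is named they are given in electronic energy, in the gas phase, at ωB97M-V/def2-TZVP//B3LYP-D3(BJ)/def2-SVP. How is the cost shared between the partners? The 16.3 kcal/mol of electronic energy to distort partner A, the 36.7 kcal/mol of electronic energy to distort partner B and the electronic interaction energy of -3.7 kcal/mol between them add up to the barrier of 49.3 kcal/mol in electronic energy above the separated molecules at B3LYP-D3(BJ)/def2-SVP in the gas phase.

The calculation closes with a barrier in electronic energy above the separated molecules at ωB97M-V/def2-TZVP//B3LYP-D3(BJ)/def2-SVP in the gas phase that comes to 51.0 kcal/mol. The blind forecast of 42.0 kcal/mol for the barrier in electronic energy above the separated molecules at ωB97M-V/def2-TZVP//B3LYP-D3(BJ)/def2-SVP in the gas phase was 9.0 kcal/mol too low.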